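A: Start from the drawing, `C[CH:8]1[CH:9](O)[C:5]1(C)[C-:1]=[NH2+:2]`. A three-membered ring of C5, C8 and C9. C5 carries a methyl group and the exocyclic carbon C1, which bears a formal negative charge and is drawn doubly bonded to the positively charged nitrogen N2. C9 carries the hydroxyl group, C8 a methyl group.

B: And the products?

A: `C[C:5]#[C:1][NH2:2]` and `C/[CH:8]=[CH:9]\O`. C5 leaves the ring with C1 and N2, and C8 and C9 stay joined as the enol. Two ring bonds are involved: C9-C5 breaks, and C8-C5 breaks. What remains of the ring is C9-C8, which rises to a double bond, while in the other fragment C5-C1 rises to a triple bond and C1-N2 drops to a single bond.

B: Then C5 has to give up two neighbours. One of them bears the hydroxyl group, the other a methyl group. Do the two bonds go together or one after the other? Where on the path does the transition state lie, and how high is it?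

A: Those are the open questions. To settle terms, by bond order is meant the Wiberg bond order in the IAO basis, by charge the IAO charge. And for the energies, unless something else is named, an energy here is an electronic energy at B3LYP-D3(BJ)/def2-SVP in the gas phase, and a barrier is counted from the minimum at the reactant end of the path.

B: Then walk the path. Take a point in the opening part of the stretch and look at both ring bonds at C5 side by side.

A: In the calculation, 25% into the stretch of the path in which the bonds change, the electronic energy at B3LYP-D3(BJ)/def2-SVP in the gas phase stands at 20.6 kcal/mol above the minimum at the reactant end of the path; C9-C5 is 2.01 Å long (bond order 0.55), C8-C5 is 1.56 Å long (0.89).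

B: Two bonds from the same carbon, each with its own length and bond order. Which of the two is the one to watch, then?

A: As for the sequence, along the path C8-C5 lags behind C9-C5.

B: Where is the top of the path?

A: According to the calculation, the transition state lies at 63% of the stretch of the path in which the bonds change.

B: And its height?

A: For the path itself the calculation gives a barrier of 38.2 kcal/mol in electronic energy above the minimum at the reactant end of the path at B3LYP-D3(BJ)/def2-SVP in the gas phase. On the same geometries the calculation gives a barrier of 47.1 kcal/mol in electronic energy above the minimum at the reactant end of the path at ωB97M-V/def2-TZVP//B3LYP-D3(BJ)/def2-SVP in the gas phase.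

B: Now past the top. Near the product end, I want to see how the two fragments stand to each other. What are the distances from C5 to its two former ring partners, and what bond order is left in them?

A: According to the calculation, 96% into the stretch of the path in which the bonds change, the electronic energy at B3LYP-D3(BJ)/def2-SVP in the gas phase stands at 24.8 kcal/mol above the minimum at the reactant end of the path; C9-C5 is 2.70 Å long (bond order 0.03), C8-C5 is 2.46 Å long (0.08).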